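A: Take the step as drawn: `Oc1nc(N)nc2c1[nH]cc2C[N:3]1CCC[C@H]1COC.[CH3:6][Br:5]>>COC[C@@H]1CCC[N@+:3]1(Cc1c[nH]c2c(O)nc(N)nc12)[CH3:6].[Br-:5]`. N3 carries three carbons: a ring methylene, a ring carbon bearing the methoxymethyl group, and a methylene that links it to the fused ring system with its hydroxy and amino groups. C6 carries three hydrogens and Br5.

B: And what changes between the two sides?

A: N3-C6 forms and C6-Br5 breaks. In the product N3 bears a formal positive charge, and bromide stands as a separate ion. The drawing shows a halide displacement at carbon by a tertiary amine.

B: Then what is "the barrier" of this one saddle point? How high is it, in which kind of energy, and counted from where?

A: For a first number, numbers mean gas-phase electronic energy, measured from the isolated molecules, unless noted. Both energies and geometries stem from the neural network potential OrbMol v2. On that convention this step has a 20.4 kcal/mol barrier in electronic energy above the separate molecules. The path was traced from a single starting conformer.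

B: What does the step have in free energy?

A: There the calculation finds a 33.6 kcal/mol barrier in free energy (298 K, 1 atm, low modes treated after Grimme) above the separate molecules. Set beside the figure before, the barrier measured from the separated molecules goes up by 13.2 kcal/mol when free energy is used instead of electronic energy.

B: What does the treatment of low modes after Grimme do?

A: Each vibration's entropy is placed between that of a harmonic oscillator and that of a free rotor, a softer vibration lying closer to the rotor, while zero-point energy and enthalpy stay harmonic.

B: Now the zero. Is there another one for the count?

A: There is. In electronic energy the step also carries a 23.8 kcal/mol barrier in electronic energy above the two partners' complex. Put as a gap between the two zeros, the electronic barrier is 3.4 kcal/mol higher from the complex of the two partners than from the separate molecules.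

B: And the free energy on that second zero?

A: This step carries a 27.4 kcal/mol barrier in free energy above the two partners' complex. The potential stands in for ωB97M-V in def2-TZVPD.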